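The ring of atoms in which the bonds change can be read from the drawn reaction `CCC(=O)/[CH:2]=[CH:7]/[O:6][CH2:8][CH:3]=[CH2:1]>>CCC(=O)[C@H:2]([CH2:1][CH:3]=[CH2:8])[CH:7]=[O:6]`.

The step drawn here, read from left to right, is a Claisen-type [3,3]-sigmatropic rearrangement of an allyl vinyl or allyl aryl ether, sulfide or amine.

Which atoms make up that ring? At the saddle point the reacting atoms form a ring of six, a chair, running C2, C7, O6, C8, C3, C1 and back to C2.

What does the starting molecule carry at these atoms? It is an ether. O6 links C7, one end of the double bond C2-C7, to C8, the methylene carbon of an allyl group whose double bond is C3-C1. C2 bears one hydrogen and the ketone carbonyl group with its ethyl chain, C7 bears one hydrogen, and C1 is a methylene end.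

Which bonds change? O6-C8 breaks and C2-C1 forms. C2-C7 drops to a single bond, and so does C3-C1. C7-O6 rises to a double bond, and so does C8-C3.

What is new in the product? C7 is an aldehyde carbon, C8 is a methylene end of the double bond C8-C3, and C2 is a stereocentre bearing the new allyl chain through C1.

The two barriers are taken from the reactant at its lowest located minimum; one level serves throughout, B3LYP-D3(BJ)/def2-SVP in the gas phase, for geometries and harmonic frequencies too; in this class one molecule passes through the saddle point. The zero-point energy is the vibrational energy left at absolute zero; the saddle point's share less the starting point's is added to the electronic barrier. A correction of -1.3 kcal/mol leads from this step's barrier of 30.7 kcal/mol in electronic energy to 29.4 kcal/mol with zero-point energy. -1.4 kcal/mol is the median correction over 2,211 of the class's steps, and -1.8 kcal/mol to -0.9 kcal/mol holds four in five of them; the step told here lies inside that range. On a further step of the class take 1.4 kcal/mol off the electronic barrier and keep a margin of 0.5 kcal/mol: that held in at least four of five counted steps. The rule's answer for this step is 29.3 kcal/mol, the calculated barrier 29.4 kcal/mol; they part by 0.1 kcal/mol: inside the margin.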